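This case opens at the reactant end of the path, with every bond as drawn on the left-hand side of the reaction `[F:7][C:2][Cl:9].C[SiH:4](C)C1CC1>>C[Si:4](C)(C1CC1)[C@@H:2]([F:7])[Cl:9]`. As drawn, from left to right, this step is an insertion of a singlet carbene into the Si-H bond of a hydrosilane. The first reactant is `[F:7][C:2][Cl:9]`: C2 carries F7 and Cl9 and no other atom. The second reactant is `C[SiH:4](C)C1CC1`: Si4 carries two methyl groups, a three-membered carbon ring and H4. On the right stands `C[Si:4](C)(C1CC1)[C@@H:2]([F:7])[Cl:9]`, in which C2 carries four different atoms, namely F7, Cl9, the former H4 and Si4, while Si4 keeps its two methyl groups and its ring.

Reading the two sides against each other, C2-Si4 forms, C2-H4 forms, and Si4-H4 breaks. Two bonds form and one breaks, and C2, Si4 and H4 are the atoms that change partners in the drawing. F7 and Cl9 stay on C2 on both sides, and the ring and the methyl groups stay on Si4. What the drawing leaves open is where on the path the transition state lies, how high it stands and how the changing bonds look along the way.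

Two conventions are needed to follow them. The bond orders are of Wiberg's kind, in the IAO basis and the charges are IAO charges. For the energies, unless the sentence names something else, read every energy as electronic energy at B3LYP-D3(BJ)/def2-SVP in the gas phase and every barrier as measured from the complex of the two partners.

What separates C2, Si4 and H4 at a point partway up the climb? 51% of the way along the stretch of the path in which the bonds change, the electronic energy at B3LYP-D3(BJ)/def2-SVP in the gas phase lies 5.4 kcal/mol above the complex of the two partners; C2-Si4 measures 2.43 Å (bond order 0.25), C2-H4 measures 1.81 Å (0.26), Si4-H4 measures 1.53 Å (0.66).

The saddle point is the next place to look. Where does the transition state lie? The transition state comes at 60% of the stretch of the path in which the bonds change. How far have the bond changes come at that structure? Judged by how far the bond changes have come at the transition state, 36% on average (under 40% early, over 60% late), the transition state is early; the per cent of the stretch says where it lies on the way, which is another measure. And how high does it stand? The transition state carries a 5.7 kcal/mol barrier above the complex of the two partners, in electronic energy at B3LYP-D3(BJ)/def2-SVP in the gas phase. The same structure also carries a 6.5 kcal/mol barrier above the complex of the two partners, in electronic energy at ωB97M-V/def2-TZVP//B3LYP-D3(BJ)/def2-SVP in the gas phase.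

As for the shape of the path, along the path the bonds change in one stage. H4 is the atom to watch from here on. Where do C2-H4 and Si4-H4 stand near the close of the stretch, with C2-Si4 beside them? 98% of the way along the stretch of the path in which the bonds change, the electronic energy at B3LYP-D3(BJ)/def2-SVP in the gas phase lies 27.0 kcal/mol below the complex of the two partners; C2-Si4 measures 2.03 Å (bond order 0.73), C2-H4 measures 1.12 Å (0.91), Si4-H4 measures 2.14 Å (0.04).

The point at 98% of that stretch is not the path's end: its energy stands 43.5 kcal/mol above the minimum at the product end of the path. The computed step has a reaction energy that comes to -70.5 kcal/mol between the minima at the two ends of the path, in electronic energy at B3LYP-D3(BJ)/def2-SVP in the gas phase.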